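I start with the drawing. In the reactant `[CH2:7]=[CH:6][C:2](=[OH+])[C:5](=[CH2:9])C(C)(C)C`, C2 carries the protonated carbonyl oxygen, and the formal positive charge sits there. C2 is bonded to C6 and to C5. C6 is double-bonded to C7, and C5 is double-bonded to C9. C5 also bears a tert-butyl group. C7 and C9 are both methylene ends. C7-C9 forms. C7-C6 drops to a single bond, C5-C9 drops to a single bond, C2-C5 rises to a double bond, and the bond from C2 to oxygen drops to a single bond. The drawn product `CC(C)(C)C1=C(O)[CH+]CC1` has a five-membered ring, with a hydroxyl group on the ring.

Now I ask what these groups should do. The forecaster pictured a single concerted ring closure of a cation. The forecaster reasoned that the lone pair of the hydroxyl on C2 would stabilise the product cation and lower the transition state, but that premise is probably mistaken, since C2 is the middle carbon of the product's allyl cation, where the lone pair cannot share the charge as it does in the reactant. The forecaster expected the tert-butyl group on C5 to stabilise the charge too. The forecaster judged that a new single bond gained for a pi bond would make the step downhill. The forecaster reasoned that a barrier would remain because the end carbons would have to rotate and approach each other.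

I need a convention before any number. What follows is electronic energy at ωB97M-V/def2-TZVP on geometries from B3LYP-D3(BJ)/def2-SVP in the gas phase wherever nothing else is named, with each barrier counted from the reactant at its lowest located minimum. I commit to the bare saddle point, and the calculation gives a barrier of 14.8 kcal/mol in electronic energy above the reactant at its lowest located minimum at ωB97M-V/def2-TZVP//B3LYP-D3(BJ)/def2-SVP in the gas phase. The blind forecast of 16.0 kcal/mol for the barrier in electronic energy above the reactant at its lowest located minimum at ωB97M-V/def2-TZVP//B3LYP-D3(BJ)/def2-SVP in the gas phase lies 1.2 kcal/mol over the calculated value and counts as a hit. For the whole step, I take a -16.0 kcal/mol reaction energy in electronic energy between the separate, relaxed molecules of the two sides at ωB97M-V/def2-TZVP//B3LYP-D3(BJ)/def2-SVP in the gas phase. The blind forecast of -14.0 kcal/mol for the reaction energy in electronic energy between the separate, relaxed molecules of the two sides at ωB97M-V/def2-TZVP//B3LYP-D3(BJ)/def2-SVP in the gas phase lies 2.0 kcal/mol over the calculated value and counts as a hit.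

Now I keep the saddle point and change the kind of energy. Adding zero-point energy, I get a barrier of 14.0 kcal/mol in electronic energy with zero-point energy above the reactant at its lowest located minimum at ωB97M-V/def2-TZVP//B3LYP-D3(BJ)/def2-SVP in the gas phase. Enthalpy is next, with a barrier of 13.5 kcal/mol in enthalpy above the reactant at its lowest located minimum at ωB97M-V/def2-TZVP//B3LYP-D3(BJ)/def2-SVP in the gas phase. Going from electronic energy to enthalpy at B3LYP-D3(BJ)/def2-SVP in the gas phase lowers the barrier, counted from the reactant at its lowest located minimum, by 1.2 kcal/mol. Free energy comes after that, and I write down a barrier of 14.9 kcal/mol in free energy (harmonic, 1 atm) above the reactant at its lowest located minimum at ωB97M-V/def2-TZVP//B3LYP-D3(BJ)/def2-SVP in the gas phase.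

The low modes need a word. After Grimme, each vibration's entropy lies between that of a harmonic oscillator and that of a free rotor, the softer vibration lying closer to the rotor, while zero-point energy and enthalpy stay harmonic. That treatment gives a barrier of 14.6 kcal/mol in free energy (low modes after Grimme, 1 atm) above the reactant at its lowest located minimum at ωB97M-V/def2-TZVP//B3LYP-D3(BJ)/def2-SVP in the gas phase. The standard state comes last, and I note a barrier of 14.6 kcal/mol in free energy (low modes after Grimme, 1 M) above the reactant at its lowest located minimum at ωB97M-V/def2-TZVP//B3LYP-D3(BJ)/def2-SVP in the gas phase.

Now the level, on the same geometries. The barrier in electronic energy above the reactant at its lowest located minimum in the gas phase, always with the saddle point and the minima on both sides as optimised at B3LYP-D3(BJ)/def2-SVP, comes to 15.4 kcal/mol at B3LYP-D3(BJ)/def2-SVP, 14.8 kcal/mol at B3LYP/6-31G(d), 15.1 kcal/mol at M06-2X/def2-TZVP, 12.4 kcal/mol at PBE0-D3(BJ)/def2-TZVP and 14.8 kcal/mol at ωB97M-V/def2-TZVP. I take the shifts one by one. In electronic energy in the gas phase, the change from B3LYP-D3(BJ)/def2-SVP to B3LYP/6-31G(d)//B3LYP-D3(BJ)/def2-SVP moves the barrier, counted from the reactant at its lowest located minimum, by 0.6 kcal/mol, which counts as about the same. In electronic energy in the gas phase, the change from B3LYP-D3(BJ)/def2-SVP to M06-2X/def2-TZVP//B3LYP-D3(BJ)/def2-SVP moves the barrier, counted from the reactant at its lowest located minimum, by 0.2 kcal/mol, which counts as about the same. In electronic energy in the gas phase, the change from B3LYP-D3(BJ)/def2-SVP to PBE0-D3(BJ)/def2-TZVP//B3LYP-D3(BJ)/def2-SVP lowers the barrier, counted from the reactant at its lowest located minimum, by 2.9 kcal/mol.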